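`CC[C@@H]1[C@@H](C(=O)OC)[C@H:8]2[CH:5]=[N:4][C@:7]1(C)[N:1]=[N:2]2>>CC[C@@H]1[C@@H](C(=O)OC)[CH:8]=[CH:5][N:4]=[C:7]1C.[N:2]#[N:1]`

`COC(=O)[C@@H]1[C@@H](C(F)(F)F)[C@:7]2(C)[N:4]=[CH:5][C@H:8]1[N:2]=[N:1]2>>COC(=O)[C@@H]1[C@@H](C(F)(F)F)[C:7](C)=[N:4][CH:5]=[CH:8]1.[N:2]#[N:1]`

Taken from left to right as drawn, each of the two reactions is a retro-Diels-Alder loss of dinitrogen from the bridged adduct of an azine and an alkene or allene.

One group changes between the two structures: the ethyl member has an ethyl group where the trifluoromethyl member has a trifluoromethyl group. Left-hand side, both members: a single bridged bicycle, with three bridges of two atoms each between its two bridgehead carbons. The bridgeheads are C7, which bears a methyl group, and C8, which bears a hydrogen. One bridge is the N1-N2 unit, drawn with a double bond. The second runs through N4 and C5, with C5-N4 drawn double. The third is a pair of ring carbons, one with the changed group and one with the ester group.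

Right-hand side, both members: two separate molecules, dinitrogen and a ring of six atoms.

Bond changes, the same in both members: C7-N1 and N2-C8 break, and neither has a counterpart on the right. N1-N2 rises to a triple bond. C7-N4 rises to a double bond, and so does C8-C5. C5-N4 drops to a single bond.

Where the changed group sits: on the ring carbon bonded to C7, on the left and on the right, in both members. That places it next to an atom whose bonds change, and on none of those atoms itself.

A difference of 1.0 kcal/mol or less is too close to call; above that, the lower reaction energy is the more negative or less positive one; the level B3LYP-D3(BJ)/def2-SVP and the gas phase are common to the four reaction energies; structures are not part of the comparison: reactants and products are those of B3LYP-D3(BJ)/def2-SVP, and so are the harmonic frequencies; for both members the reaction energy is taken between the separate, relaxed molecules of the two sides, right-hand side less left-hand side; free energy is meant at 298.15 K, with each molecule as an ideal gas at 1 atm; one molecule ends as two in both reactions: translation and rotation are gained at the cost of vibration, a gain of entropy that the free energy counts and the electronic energy does not.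

The ethyl member's reaction energy in electronic energy amounts to -31.7 kcal/mol, the trifluoromethyl member's to -33.5 kcal/mol; the two differ by 1.8 kcal/mol, with the trifluoromethyl member the lower.

Taken in free energy, the reaction energy is -47.5 kcal/mol in the ethyl member's case and -48.9 kcal/mol in the trifluoromethyl member's, so that the trifluoromethyl member lies 1.4 kcal/mol lower.

Subtracting the ethyl member's reaction energy from the trifluoromethyl member's gives the energy of a formal exchange: the trifluoromethyl member's reaction forwards, the ethyl member's backwards.

From electronic energy to free energy, -15.8 kcal/mol is the shift of the ethyl member's reaction energy and -15.4 kcal/mol that of the trifluoromethyl member's; the difference was -1.8 kcal/mol and becomes -1.4 kcal/mol: a change of 0.4 kcal/mol.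

Within the class (416 counted pairs from 385 reactions), one reaction energy shifts by 15.3 kcal/mol and a pair's difference by 0.2 kcal/mol (median sizes); in eight pairs out of ten the difference changes by 0.4 kcal/mol at most; a lower member is named in electronic energy in 191 pairs; in free energy that member stays lower in 174, gives way in none, and the call is too close in 17; this pair was itself counted for the class.

For a pair of the class that was not counted, no correction is applied: the difference in electronic energy is taken over in free energy, and eight times out of ten that misses by 0.4 kcal/mol or less; the lower member stays the lower in 174 of 191 pairs that can be ranked; a difference changes by 0.2 kcal/mol in the median, a reaction energy on its own shifts by 15.3 kcal/mol: at least twice as much; what is measured is the change of the kind of energy, not the error of the harmonic treatment.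

In this pair the difference changes by 0.4 kcal/mol, within the rule's 0.4 kcal/mol; in electronic energy as in free energy, the lower reaction energy belongs to the trifluoromethyl member.

How often such an estimate holds was counted on some computed cases of the class; for further cases it may hold less often.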